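What do the drawn structures alone tell? In `C[C:9](C)=[CH:4][NH2:2]` the carbon C9 bears two methyl groups and is double-bonded to C4, which carries one hydrogen and the amino nitrogen N2. H2 is one of the hydrogens on N2. In `C[C:6]#[N:5]` the carbon C6 bears one methyl group and is triple-bonded to N5, which has no substituent.

What has to change to reach `[H]/[N:2]=[CH:4]\[C:9](C)(C)/[C:6](C)=[N:5]\[H]`? C9-C6 forms and N5-H2 forms, while N2-H2 breaks. C9-C4 drops to a single bond, C4-N2 rises to a double bond, and the triple bond between C6 and N5 ends as a double bond. At the saddle point the reacting atoms form a ring of six atoms: C9, C4, N2, H2, N5 and C6.

How high is the barrier, and from where is it counted? The convention comes before any energy: barriers are counted from the separated molecules; unless something else is named they are given in electronic energy, in the gas phase, at B3LYP-D3(BJ)/def2-SVP.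

What is the height at the level that located the geometries? The saddle point stands at a 27.9 kcal/mol barrier in electronic energy above the separated molecules at B3LYP-D3(BJ)/def2-SVP in the gas phase.

How does that number read at another level, taken as single points on the optimised structures? Take the one whose name stands closest to the geometry's own. The single points yield a 35.7 kcal/mol barrier in electronic energy above the separated molecules at B3LYP/def2-SVP//B3LYP-D3(BJ)/def2-SVP in the gas phase. As for the shift, going from B3LYP-D3(BJ)/def2-SVP to B3LYP/def2-SVP//B3LYP-D3(BJ)/def2-SVP, in electronic energy in the gas phase, raises the barrier, counted from the separated molecules, by 7.8 kcal/mol.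

And what of the remaining level, whose name differs in both of its parts? Here the result is a 35.7 kcal/mol barrier in electronic energy above the separated molecules at M06-2X/def2-TZVP//B3LYP-D3(BJ)/def2-SVP in the gas phase. Set against the geometry's own level, going from B3LYP-D3(BJ)/def2-SVP to M06-2X/def2-TZVP//B3LYP-D3(BJ)/def2-SVP, in electronic energy in the gas phase, raises the barrier, counted from the separated molecules, by 7.8 kcal/mol.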